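`FC(F)(F)c1ccc([N:6]=[N+:4]=[N-:9])cc1.C[C:7]#[C:8]Br`

Bonds to make are N6-C7 and N9-C8: both form in this one step, and they join the two ends of an azide to the two ends of a carbon-carbon triple bond. Nothing breaks as drawn; N4-N9 and C7-C8 stay bonded, give up bond order and end as bonds of a new ring. The whole reaction, with labels on the reacting atoms: `FC(F)(F)c1ccc([N:6]=[N+:4]=[N-:9])cc1.C[C:7]#[C:8]Br>>C[c:7]1[n:6](-c2ccc(C(F)(F)F)cc2)[n:4][n:9][c:8]1Br`.

Start with the azide, `FC(F)(F)c1ccc([N:6]=[N+:4]=[N-:9])cc1`. The chain of three nitrogens runs N6, N4, N9. N6 is the inner end and carries the benzene ring. N4 is the middle atom and has the formal positive charge. N9 is the outer end, has the formal negative charge and carries no substituent. On the benzene ring, a trifluoromethyl group stands para to N6.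

The other molecule is bromopropyne, `C[C:7]#[C:8]Br`. The triple bond lies between C7 and C8. C7 carries a methyl group and C8 carries a bromine atom, so the two alkyne carbons have different substituents and neither has a hydrogen.

The product is `C[c:7]1[n:6](-c2ccc(C(F)(F)F)cc2)[n:4][n:9][c:8]1Br`, a neutral triazole. Its ring has five atoms, three nitrogens and two carbons. Going round it: C7, N6, N4, N9, C8, and back to C7. Every substituent stays on its atom: the methyl group on C7, the benzene ring with its trifluoromethyl group on N6, the bromine on C8. The methyl group and the benzene ring therefore stand on neighbouring ring atoms, and the methyl group and the bromine do too. N4 and N9 carry no substituent in the ring, and the formal charges of the azide are gone from the drawn product.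

A card of this reaction's class is counted over 56 reactions that we have computed ourselves, each with a path that joins its two ends; each is, as drawn, a 1,3-dipolar cycloaddition of an azide to an alkyne; all of them pair an azide with an internal alkyne or ethyne. The level is ωB97M-V/def2-TZVP//B3LYP-D3(BJ)/def2-SVP in the gas phase, the energies are electronic, and a barrier counts from the separated molecules. Eight of ten barriers of the card lie between 15.1 kcal/mol and 21.6 kcal/mol; the median is 20.0 kcal/mol. As an estimate for a member left out, the median of the others has a mean absolute error of 2.0 kcal/mol; for 75% of the members it lies within two kcal/mol. This reaction's own estimate, made without it, is 19.9 kcal/mol. Its calculated barrier is 21.6 kcal/mol. This barrier lies at the upper edge of the span in which eight of ten of the card's barriers lie. The estimate missed by 1.7 kcal/mol, too low; that is about as large as the card's mean error of 2.0 kcal/mol. At the saddle point, N6-C7: between 2.15 Å and 2.30 Å in eight of ten of the card's reactions, 2.23 Å by the card's estimate, 2.30 Å in the calculation; N9-C8: between 2.12 Å and 2.25 Å in eight of ten of the card's reactions, 2.16 Å by the card's estimate, 2.13 Å in the calculation. Judged by how far the bond changes have come, the transition state is early.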